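In `C/[CH:4]=[CH:9]/[CH:3]=[CH:1]/C#N.C[CH:7]=[O:6]>>C[C@@H:4]1[CH:9]=[CH:3][C@H:1](C#N)[C@@H:7](C)[O:6]1`, the bonds that have to be made are C1-C7 and C4-O6. The step drawn here, read from left to right, is a hetero-Diels-Alder reaction of a diene with a heterodienophile. The diene is `C/[CH:4]=[CH:9]/[CH:3]=[CH:1]/C#N`, an open chain whose two carbon-carbon double bonds, C9-C4 and C1-C3, are joined through the single bond C3-C9 and are both drawn trans. At one end of this four-carbon stretch, C4 carries a methyl group and one hydrogen; at the other end, C1 carries a cyano group and one hydrogen; C9 and C3 carry one hydrogen each. The heterodienophile is `C[CH:7]=[O:6]`, acetaldehyde, with the carbon-oxygen double bond C7-O6; C7 bears a methyl group and one hydrogen. The new bond C1-C7 joins one end of the diene to the aldehyde carbon, and the new bond C4-O6 joins the other end to the aldehyde oxygen. No bond between two atoms of the reactants breaks outright: C1-C3 drops to a single bond, C9-C4 drops to a single bond and C7-O6 drops to a single bond, while C3-C9 rises to a double bond. No hydrogen moves, and the methyl and cyano groups stay on the atoms that carry them. The saddle point of the calculation is exo, and there the reacting atoms form a ring of six atoms. The product `C[C@@H:4]1[CH:9]=[CH:3][C@H:1](C#N)[C@@H:7](C)[O:6]1` is a ring of six members holding one oxygen; C4 and C7 now each bear O6 as well as a methyl group, C1 bears C7 as well as the cyano group, and all three carbons are stereocentres as drawn. On geometries from B3LYP-D3(BJ)/def2-SVP throughout: electronic energies in the gas phase, with barriers from the separated molecules. This step's barrier is 28.2 kcal/mol at B3LYP/def2-SVP and 19.8 kcal/mol at B3LYP-D3(BJ)/def2-SVP: it moves by -8.4 kcal/mol. In its class, 638 steps computed alike, the same change comes to -7.2 kcal/mol in the median and to between -8.9 kcal/mol and -6.0 kcal/mol in eight of ten: this step lies inside that span. A next step of this class computed alike: its barrier at B3LYP/def2-SVP plus the class's median, give or take 1.7 kcal/mol, is what to expect at B3LYP-D3(BJ)/def2-SVP: it held in eight of ten or more of these steps. For this step too the sum came within the allowance: 21.0 kcal/mol, 1.2 kcal/mol from its barrier at B3LYP-D3(BJ)/def2-SVP.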